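The bonds to make and break are read from the drawing, `C[N+:7](C)([C@@H:5](c1ccccc1Cl)[CH:4]=[CH2:9])[O-:6]>>C[N:7](C)[O:6][CH2:9]/[CH:4]=[CH:5]/c1ccccc1Cl`: C9-O6 forms and C5-N7 breaks. As drawn, from left to right, this step is a [2,3]-Meisenheimer rearrangement of an allylic amine oxide.

What is the reactant? It is a neutral molecule with two formal charges, positive on N7 and negative on O6. N7 bears O6, two methyl groups and C5.

What sits at C5? This carbon is a stereocentre with one hydrogen. Beside N7 it carries an aromatic ring with chlorine ortho to the point of attachment, and a vinyl group through C4.

How are the labelled atoms linked? They run in an open chain: O6, N7, C5, C4, C9. C9 is the methylene end of the vinyl group, double-bonded to C4, and C4 bears one hydrogen.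

What is new in the product? O6 now stands between N7 and C9, and the formal charges are gone. C9-C4 drops to a single bond. C4-C5 rises to a double bond, drawn trans, and C5 keeps one hydrogen and the chlorinated ring as its only substituents.

Electronic energies in the gas phase, barriers from the reactant at its lowest located minimum; both levels on geometries from B3LYP-D3(BJ)/def2-SVP. +0.9 kcal/mol: by so much this step's barrier moves from B3LYP-D3(BJ)/def2-SVP, 7.0 kcal/mol, to B3LYP-D3(BJ)/def2-TZVP, 7.9 kcal/mol. Its class, 33 steps computed alike, has a median of +2.4 kcal/mol for that change, with eight of ten from +1.1 kcal/mol to +3.2 kcal/mol: this step lies under the lower end of that span. Take the barrier at B3LYP-D3(BJ)/def2-SVP of a next step computed alike and add the median of its class; the barrier at B3LYP-D3(BJ)/def2-TZVP should lie within 1.3 kcal/mol of that: of the steps counted, eight of ten or more bear that out. Left as it stands, this step's 7.0 kcal/mol at B3LYP-D3(BJ)/def2-SVP lies 0.9 kcal/mol from its barrier at B3LYP-D3(BJ)/def2-TZVP; the sum with the median, 9.4 kcal/mol, is 1.5 kcal/mol off, outside the allowance; for this one step adding the median widens the miss. This step is one of the 33 steps counted. This step's barrier is better taken from ωB97M-V/def2-TZVP, which on the same geometries gives 15.9 kcal/mol.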